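Start with what sits around the reacting atoms in the drawing: `FC(F)(F)[C:5]#[N+:6][O-:2].C[C:1]1=[CH:3]CCC1=O>>C[C@@:1]12C(=O)CC[C@@H:3]1[C:5](C(F)(F)F)=[N:6][O:2]2`. As drawn, from left to right, this step is a 1,3-dipolar cycloaddition of a nitrile oxide to an alkene.

The nitrile oxide offers a chain of three reacting atoms: C5, N6 and O2. C5 carries the trifluoromethyl group and has a triple bond to N6. N6 bears a formal plus charge. O2 is the end of the chain, bears a formal minus charge and has a single bond to N6. The other molecule is a ketone with five carbons in its ring, and its carbon-carbon double bond, C3-C1, lies in that ring right next to the carbonyl group. C1 carries the methyl group and is bonded directly to the carbonyl carbon. C3 carries one hydrogen and is bonded to a ring methylene, and a further methylene links that one to the carbonyl carbon.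

Two bonds form in this step: C5-C3 and O2-C1. The carbon of the nitrile oxide joins the alkene carbon that bears the hydrogen, and the oxygen joins the alkene carbon that bears the methyl group. C3-C1 drops to a single bond. C5-N6 is drawn as a triple bond in the nitrile oxide and as a double bond in the product. The formal charges on N6 and O2 are absent from the product. What is new there is a five-membered ring of C1, O2, N6, C5 and C3, fused to the carbon ring along C3-C1. C1 now bears oxygen beside its methyl group, C3 bears C5 beside its hydrogen, and both are drawn as stereocentres.

Both barriers count from the separated molecules, at B3LYP-D3(BJ)/def2-SVP in the gas phase, with geometries and harmonic frequencies of that level; in this class two molecules meet at the saddle point. Zero-point energy is what a molecule's vibrations keep at absolute zero; a barrier takes in its change from starting point to saddle point. The barrier goes from 6.2 kcal/mol in electronic energy to 6.8 kcal/mol with zero-point energy: by +0.6 kcal/mol. Four in five of 1,460 counted reactions of the class show a correction from +0.2 kcal/mol to +1.2 kcal/mol, median +0.8 kcal/mol. What to try on a further reaction of the class: add 0.8 kcal/mol, allow a margin of 0.6 kcal/mol; at least four cases in five stayed inside that. Here: 6.2 kcal/mol plus 0.8 kcal/mol makes 7.0 kcal/mol, against 6.8 kcal/mol computed: 0.2 kcal/mol apart, inside the margin.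

How often such an estimate holds was counted on some computed cases of the class; for further cases it may hold less often.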